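Three bonds change here, and you can read them off the labels in `C[Si:5]Sc1ccccc1.C1CC1[SiH3:4]>>C[Si@H:5](Sc1ccccc1)[SiH2:4]C1CC1`: Si5-Si4 forms, Si5-H4 forms, Si4-H4 breaks. Look at the two sides of that arrow. Si5 carries a methyl group and a sulfur with a benzene ring on it. Si4 carries a three-membered carbon ring, H4 and two further hydrogens. In the product, Si5 and Si4 are joined, and the former H4 is bonded to Si5. The step drawn here, read from left to right, is an insertion of a silylene into the Si-H bond of a hydrosilane. The silylene in this step bears a group bonded through sulfur on its silicon.

So how high is the barrier? Before you answer, ask what you are quoting. Which kind of energy do you mean? And from which zero do you count? One saddle point can carry several correct numbers, so let us take them in order.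

Begin with the bare quantity. Unless something else is named, an energy here is an electronic energy at ωB97M-V/def2-TZVP on geometries from B3LYP-D3(BJ)/def2-SVP in the gas phase and a barrier is counted from the separated molecules. For this step the calculation gives a barrier that comes to 4.5 kcal/mol in electronic energy above the separated molecules at ωB97M-V/def2-TZVP//B3LYP-D3(BJ)/def2-SVP in the gas phase. Now bring in the zero-point energy. You then have a barrier that comes to 5.1 kcal/mol in electronic energy with zero-point energy above the separated molecules at ωB97M-V/def2-TZVP//B3LYP-D3(BJ)/def2-SVP in the gas phase. The enthalpy of activation is the heat content of the saddle point minus that of the starting molecules at a given temperature. For this saddle point you get a barrier that comes to 4.6 kcal/mol in enthalpy above the separated molecules at ωB97M-V/def2-TZVP//B3LYP-D3(BJ)/def2-SVP in the gas phase.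

And free energy? Here the calculation has a barrier that comes to 18.1 kcal/mol in free energy (harmonic, 1 atm) above the separated molecules at ωB97M-V/def2-TZVP//B3LYP-D3(BJ)/def2-SVP in the gas phase. What about the low modes? Their other treatment gives a barrier that comes to 18.8 kcal/mol in free energy (low modes after Grimme, 1 atm) above the separated molecules at ωB97M-V/def2-TZVP//B3LYP-D3(BJ)/def2-SVP in the gas phase. Then comes the standard state. With the harmonic treatment, the new standard state brings a barrier that comes to 16.2 kcal/mol in free energy (harmonic, 1 M) above the separated molecules at ωB97M-V/def2-TZVP//B3LYP-D3(BJ)/def2-SVP in the gas phase. With the low modes treated as a moment ago, you arrive at a barrier that comes to 16.9 kcal/mol in free energy (low modes after Grimme, 1 M) above the separated molecules at ωB97M-V/def2-TZVP//B3LYP-D3(BJ)/def2-SVP in the gas phase.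

Now turn to the zero. So far every count began at the separated molecules. Yet the two partners also meet in a complex. Does the number move when you start there? Start from that complex, and you find a barrier that comes to 10.3 kcal/mol in electronic energy above the complex of the two partners at ωB97M-V/def2-TZVP//B3LYP-D3(BJ)/def2-SVP in the gas phase. The same zero also serves for free energy, where the calculation lands on a barrier that comes to 11.3 kcal/mol in free energy (harmonic, 1 M) above the complex of the two partners at ωB97M-V/def2-TZVP//B3LYP-D3(BJ)/def2-SVP in the gas phase. How far apart do the two zeros lie? Counted from the complex of the two partners the barrier in electronic energy at B3LYP-D3(BJ)/def2-SVP in the gas phase is 8.5 kcal/mol higher than counted from the separated molecules. The depth of the complex is no sharp number here: in a double-zeta basis close partners borrow each other's basis functions, and that lowers both the complex and the transition state by a few kcal/mol against the separated molecules.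

Where does the step lead? The path closes with a reaction energy that comes to -32.4 kcal/mol in electronic energy between the minima at the two ends of the path at B3LYP-D3(BJ)/def2-SVP in the gas phase. The step ends on a reaction energy that comes to -33.7 kcal/mol in electronic energy between the minima at the two ends of the path at ωB97M-V/def2-TZVP//B3LYP-D3(BJ)/def2-SVP in the gas phase.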